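`O=[C:6]1[CH:8]=[C:3](C(F)(F)F)[C@@H:2]1c1ccoc1`

A trifluoromethyl group sits on C3 and a furan ring, attached through one of its carbons, sits on C2, in the step `O=[C:6]1[CH:8]=[C:3](C(F)(F)F)[C@@H:2]1c1ccoc1>>O=[C:6]=[CH:8]/[C:3](C(F)(F)F)=[CH:2]/c1ccoc1`. The step drawn here, read from left to right, is an electrocyclic ring opening of a cyclobutenone to a vinylketene.

What is the molecule on the left? It is a ketone whose carbonyl carbon belongs to a four-membered all-carbon ring, and that ring also holds one carbon-carbon double bond. Its carbonyl carbon is C6, the ring double bond joins C8 and C3, and C2 closes the ring back to C6.

What is the molecule on the right? It is an open chain of four carbons with no ring apart from the furan. C6 and C8 now form the ketene unit, and C3 and C2 form the vinyl part that carries both substituents.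

Which bonds differ between the two sides? C6-C2 breaks, and the ring opens there. No bond joins two atoms that were apart on the left. C6-C8 rises to a double bond and C3-C2 rises to a double bond, while C8-C3 drops to a single bond.

What becomes of the substituted carbon C2? On the left it is a stereocentre as drawn. On the right it is an alkene carbon, and the drawing places the furan ring trans to C8 across the C3-C2 double bond, on the side of the trifluoromethyl group.

Throughout this class one molecule becomes another; a reaction energy here is the product side's energy less the reactant side's, taken between the minima at the two ends of the path; a single level serves throughout, B3LYP-D3(BJ)/def2-SVP in the gas phase, for geometries and harmonic frequencies too. This step's reaction energy is -7.0 kcal/mol in electronic energy and -7.9 kcal/mol with zero-point energy: a correction of -0.9 kcal/mol. Zero-point energy is what vibrations hold even at absolute zero; the number of molecules stays the same, so no free motion is traded for vibration: the correction comes from vibrations that have grown stiffer or softer. Over all 550 computed steps in which one molecule becomes another, whatever their class, none larger than 23 non-hydrogen atoms, the correction has a median of +0.3 kcal/mol, and four in five lie between -1.0 kcal/mol and +2.1 kcal/mol; for any such step of a class not counted here the electronic reaction energy stands as the estimate; margin 1.8 kcal/mol. Narrowed to this class (127 counted steps) the median correction is -0.9 kcal/mol and four in five fall between -1.3 kcal/mol and -0.5 kcal/mol; this step's own correction lies inside that range. The class's rule gives a further step's reaction energy with zero-point energy as its electronic reaction energy less 0.9 kcal/mol, give or take 0.4 kcal/mol, that range's farthest reach from its median; neither margin says how accurate a reaction energy is at this level: each measures the spread of the correction. Here the rule by the count of molecules leaves -7.0 kcal/mol as it stands, and the calculation gives -7.9 kcal/mol: a gap of 0.9 kcal/mol, inside that rule's margin of 1.8 kcal/mol. The class's rule on this step: -7.0 kcal/mol less 0.9 kcal/mol gives -7.9 kcal/mol, which is the computed value to the tenth; here the class's rule comes nearer.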